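How much does the barrier of this ring closure depend on the level of theory?

Let us start with the structures themselves, in `CC(C)(C)[CH:1]=[C:5]=O.CC(C)[CH:4]=[O:7]>>CC(C)[C@@H:4]1[C@H:1](C(C)(C)C)[C:5](=O)[O:7]1`. In `CC(C)(C)[CH:1]=[C:5]=O` the tert-butyl group stands on C1, and C1 is double-bonded to C5, which carries a double-bonded oxygen of its own. In `CC(C)[CH:4]=[O:7]` the isopropyl group stands on C4, which also bears one hydrogen and is double-bonded to O7. Two bonds form: C1-C4 is one new bond and C5-O7 is the other. C1-C5 drops to a single bond, and C4-O7 drops to a single bond. The product `CC(C)[C@H]1OC(=O)[C@H]1C(C)(C)C` is a four-membered ring with one oxygen in it.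

The saddle point and the minima on both sides were optimised at B3LYP-D3(BJ)/def2-SVP. Every other level here is a single point on those geometries. What does each of these levels do to the barrier, and what barrier does each one give? For all that comes, energies are given in electronic energy at B3LYP-D3(BJ)/def2-SVP in the gas phase, unless something else is named, and a barrier is counted from the separated molecules.

We take the shifts one level at a time. To begin, going from B3LYP-D3(BJ)/def2-SVP to B3LYP/6-31G(d)//B3LYP-D3(BJ)/def2-SVP, in electronic energy in the gas phase, raises the barrier, counted from the separated molecules, by 5.4 kcal/mol. Next, going from B3LYP-D3(BJ)/def2-SVP to M06-2X/6-31G(d)//B3LYP-D3(BJ)/def2-SVP, in electronic energy in the gas phase, raises the barrier, counted from the separated molecules, by 1.6 kcal/mol. Then comes a pair of levels that differ in basis set alone, and for the one, going from B3LYP-D3(BJ)/def2-SVP to PBE0-D3(BJ)/def2-SVP//B3LYP-D3(BJ)/def2-SVP, in electronic energy in the gas phase, lowers the barrier, counted from the separated molecules, by 1.9 kcal/mol. For its partner, going from B3LYP-D3(BJ)/def2-SVP to PBE0-D3(BJ)/def2-TZVP//B3LYP-D3(BJ)/def2-SVP, in electronic energy in the gas phase, moves the barrier, counted from the separated molecules, by 0.2 kcal/mol, which counts as about the same. To close the series, going from B3LYP-D3(BJ)/def2-SVP to ωB97X-D/def2-SVP//B3LYP-D3(BJ)/def2-SVP, in electronic energy in the gas phase, raises the barrier, counted from the separated molecules, by 3.2 kcal/mol.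

Now the barriers themselves, in the same order of levels. On the geometries optimised at B3LYP-D3(BJ)/def2-SVP, the saddle point's and those of the minima on both sides, the barrier in electronic energy above the separated molecules in the gas phase comes to 19.7 kcal/mol at B3LYP-D3(BJ)/def2-SVP, 25.1 kcal/mol at B3LYP/6-31G(d), 21.3 kcal/mol at M06-2X/6-31G(d), 17.9 kcal/mol at PBE0-D3(BJ)/def2-SVP, 19.5 kcal/mol at PBE0-D3(BJ)/def2-TZVP and 22.9 kcal/mol at ωB97X-D/def2-SVP.

And what of the energy between the two sides of the reaction? At the level of the geometries, the calculation gives a -29.4 kcal/mol reaction energy in electronic energy between the separate, relaxed molecules of the two sides at B3LYP-D3(BJ)/def2-SVP in the gas phase. The single points begin with a -22.5 kcal/mol reaction energy in electronic energy between the separate, relaxed molecules of the two sides at B3LYP/6-31G(d)//B3LYP-D3(BJ)/def2-SVP in the gas phase. Next in the series stands a -34.2 kcal/mol reaction energy in electronic energy between the separate, relaxed molecules of the two sides at M06-2X/6-31G(d)//B3LYP-D3(BJ)/def2-SVP in the gas phase. The pair that differs in basis set has a -37.2 kcal/mol reaction energy in electronic energy between the separate, relaxed molecules of the two sides at PBE0-D3(BJ)/def2-SVP//B3LYP-D3(BJ)/def2-SVP in the gas phase, and beside it a -32.2 kcal/mol reaction energy in electronic energy between the separate, relaxed molecules of the two sides at PBE0-D3(BJ)/def2-TZVP//B3LYP-D3(BJ)/def2-SVP in the gas phase. The series closes with a -35.4 kcal/mol reaction energy in electronic energy between the separate, relaxed molecules of the two sides at ωB97X-D/def2-SVP//B3LYP-D3(BJ)/def2-SVP in the gas phase.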